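`CC(=O)[CH:3]=[N+:5]=[N-:1].COC(=O)C[C:2](C)=[CH2:8]`

We start at the board with a ring of five atoms, the reacting atoms at the saddle point: C3, N5, N1, C8 and C2. Here is the step as drawn, with those labels on it: `CC(=O)[CH:3]=[N+:5]=[N-:1].COC(=O)C[C:2](C)=[CH2:8]>>COC(=O)C[C@@:2]1(C)[C@H:3](C(C)=O)[N:5]=[N:1][CH2:8]1`. The step drawn here, read from left to right, is a 1,3-dipolar cycloaddition of a diazo compound to an alkene.

Let us read the left side. C3 carries one hydrogen and the acetyl group, and it is bonded to N5, the middle nitrogen of the diazo unit, with N1 at the end of that chain. In the other molecule C8 is a methylene end, doubly bonded to C2, and C2 bears a methyl group and the side chain that ends in the methyl ester. On the right side C3-C2 is a new bond and N1-C8 is a new bond, so two bonds form and a ring closes. C3-N5 drops to a single bond, and C2-C8 drops to a single bond.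

The saddle point and the minima on both sides were optimised at B3LYP-D3(BJ)/def2-SVP; every other level we use is a single point on those geometries. Three questions stand on the board. How high is the saddle point at each level? How far apart are the numbers from one level to another? What does each level give for the reaction energy? The level is B3LYP-D3(BJ)/def2-SVP in the gas phase, the energies are given in electronic energy and a barrier is counted from the separated molecules, unless something else is named.

Now the shifts, level by level. With B3LYP-D3(BJ)/def2-SVP as the reference, M06-2X/def2-TZVP//B3LYP-D3(BJ)/def2-SVP gives a barrier, counted from the separated molecules, that is 8.3 kcal/mol higher, in electronic energy in the gas phase. We turn to the second single point. With B3LYP-D3(BJ)/def2-SVP as the reference, ωB97M-V/def2-TZVP//B3LYP-D3(BJ)/def2-SVP gives a barrier, counted from the separated molecules, that is 6.4 kcal/mol higher, in electronic energy in the gas phase. The third single point keeps the basis set of the optimisation. With B3LYP-D3(BJ)/def2-SVP as the reference, ωB97X-D/def2-SVP//B3LYP-D3(BJ)/def2-SVP gives a barrier, counted from the separated molecules, that is 3.8 kcal/mol higher, in electronic energy in the gas phase.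

With the shifts on the board, we write down the barriers themselves, in the same order of levels. Level after level on the same structures (the saddle point and the minima on both sides, from B3LYP-D3(BJ)/def2-SVP), the barrier in electronic energy above the separated molecules in the gas phase reads 13.4 kcal/mol at B3LYP-D3(BJ)/def2-SVP, 21.7 kcal/mol at M06-2X/def2-TZVP, 19.8 kcal/mol at ωB97M-V/def2-TZVP and 17.2 kcal/mol at ωB97X-D/def2-SVP.

Now the other end of the path, the product against the reactants. The calculation returns a reaction energy of -26.3 kcal/mol in electronic energy between the separate, relaxed molecules of the two sides at B3LYP-D3(BJ)/def2-SVP in the gas phase. For the first of the single points we have a reaction energy of -27.3 kcal/mol in electronic energy between the separate, relaxed molecules of the two sides at M06-2X/def2-TZVP//B3LYP-D3(BJ)/def2-SVP in the gas phase. The second single point brings a reaction energy of -31.9 kcal/mol in electronic energy between the separate, relaxed molecules of the two sides at ωB97M-V/def2-TZVP//B3LYP-D3(BJ)/def2-SVP in the gas phase. The third brings a reaction energy of -34.5 kcal/mol in electronic energy between the separate, relaxed molecules of the two sides at ωB97X-D/def2-SVP//B3LYP-D3(BJ)/def2-SVP in the gas phase.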